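The phenyl member: `C[C:5](c1ccccc1)=[N+:1]=[N-:8].[CH2:4]=[CH2:7]>>C[C@:5]1(c2ccccc2)[N:1]=[N:8][CH2:7][CH2:4]1`

The methoxycarbonyl member: `COC(=O)[C:5](C)=[N+:1]=[N-:8].[CH2:4]=[CH2:7]>>COC(=O)[C@:5]1(C)[N:1]=[N:8][CH2:7][CH2:4]1`

Taken from left to right as drawn, the one reaction is a 1,3-dipolar cycloaddition of a diazo compound to an alkene and so is the other.

Same in both: ethene on the left-hand side, its carbons labelled C4 and C7, and beside it a diazo compound with the chain C5, N1, N8, where C5 carries a methyl group. N1 bears a formal plus charge and N8 a formal minus charge. The right-hand side of each reaction is a single neutral molecule, a five-membered ring running C5, N1, N8, C7, C4 and back to C5. Two bonds stand there that the left-hand side has not: C5-C4 and N8-C7. C5-N1 drops to a single bond, and C4-C7 drops to a single bond. The formal charges on N1 and N8 are gone. The one change from member to member is the second group on C5. The phenyl member has a phenyl ring there, joined to C5 through a ring carbon. The methoxycarbonyl member has a methoxycarbonyl group there, joined to C5 through its carbonyl carbon. Either way the group sits directly on an atom whose bonds change: C5, the diazo carbon on the left-hand side, the ring carbon bonded to N1 and C4 on the right-hand side.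

At neither level is a structure relaxed again: reactants and products stand as optimised at B3LYP-D3(BJ)/def2-SVP; neither the kind of energy nor the medium changes: each number is an electronic reaction energy in the gas phase; for both members the reaction energy is taken between the separate, relaxed molecules of the two sides, right-hand side less left-hand side; lower means more negative or less positive, and a lower member is named only where the two differ by more than 1.0 kcal/mol.

For the reaction energy at B3LYP-D3(BJ)/def2-SVP the calculation returns -31.1 kcal/mol for the phenyl member and -28.9 kcal/mol for the methoxycarbonyl member; the two differ by 2.2 kcal/mol, with the phenyl member the lower.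

Taken at B3LYP-D3(BJ)/def2-TZVP, the reaction energy is -26.9 kcal/mol in the phenyl member's case and -24.0 kcal/mol in the methoxycarbonyl member's; the two differ by 2.9 kcal/mol, with the phenyl member the lower.

The methoxycarbonyl member's reaction energy less the phenyl member's equals the energy of an exchange on paper, in which the methoxycarbonyl member's reaction runs forwards and the phenyl member's backwards.

The shifts from B3LYP-D3(BJ)/def2-SVP to B3LYP-D3(BJ)/def2-TZVP are +4.2 kcal/mol (the phenyl member) and +4.9 kcal/mol (the methoxycarbonyl member); the difference reads +2.2 kcal/mol at B3LYP-D3(BJ)/def2-SVP and +2.9 kcal/mol at B3LYP-D3(BJ)/def2-TZVP and so changes by 0.7 kcal/mol.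

For this class the count runs over 132 pairs, which draw on 150 reactions: a reaction energy shifts by 4.3 kcal/mol in the median, a difference by 0.6 kcal/mol (sizes only); eight in ten differences change by 1.1 kcal/mol at most; ranking is possible at B3LYP-D3(BJ)/def2-SVP for 92 pairs: at B3LYP-D3(BJ)/def2-TZVP the ranking comes out the same in 80, opposite in none, too close to call in 12; this pair was itself counted.

In the case of one more pair from this class, take the difference at B3LYP-D3(BJ)/def2-TZVP to be its value at B3LYP-D3(BJ)/def2-SVP: within 1.1 kcal/mol of that value eight times out of ten; the lower member stays the lower in 80 of 92 pairs that can be ranked; for a single reaction energy the median shift is 4.3 kcal/mol, two times the difference's 0.6 kcal/mol or more; agreement between the two settings is counted; the accuracy of either level is a separate matter.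

The rule, applied to this pair, misses by 0.7 kcal/mol, within the 1.1 kcal/mol allowed; at B3LYP-D3(BJ)/def2-SVP as at B3LYP-D3(BJ)/def2-TZVP, the lower reaction energy belongs to the phenyl member.

How often such an estimate holds was counted on some computed cases of the class; for further cases it may hold less often.

B3LYP-D3(BJ)/def2-TZVP puts the reaction energies too high: on the same geometries ωB97M-V/def2-TZVP gives -38.3 kcal/mol for the phenyl member and -35.0 kcal/mol for the methoxycarbonyl member.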